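`[CH:7]#[N+:3][S-:8].CO[C:9]#[CH:5]`

Notes on this pair, starting from the groups. The only group beyond hydrogen on either molecule is a methoxy group, and it sits on C9, one end of the carbon-carbon triple bond in `CO[C:9]#[CH:5]`. The other end of that triple bond, C5, carries one hydrogen. So this partner is methoxyacetylene, with its two ends clearly different as drawn.

The other molecule, `[CH:7]#[N+:3][S-:8]`, is a chain of three heavy atoms. C7 carries one hydrogen and is drawn with a triple bond to N3. N3 bears the formal positive charge, and S8, at the end of the chain, bears the formal negative charge. Nothing else is attached to the chain.

So one partner brings three atoms in a row, and the other brings two. In this reaction C7-C9 forms, joining the carbon end of the chain to the carbon that bears the methoxy group, and S8-C5 forms, joining the sulfur end to the carbon that bears hydrogen. The drawing has no bond breaking. C7-N3 and C9-C5 are each drawn as triple bonds in the reactants, and neither is drawn triple in the product, where both are ring bonds. The formal charges are gone from the product as drawn.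

The product, `CO[c:9]1[cH:7][n:3][s:8][cH:5]1`, is a five-membered ring of three carbons, one nitrogen and one sulfur, with the nitrogen and the sulfur bonded to each other. The methoxy group stays on C9, now a ring carbon between C7 and C5. C7 keeps its hydrogen and stands between C9 and N3. C5 keeps its hydrogen and stands between C9 and S8.

As drawn, this reaction is a 1,3-dipolar cycloaddition of a nitrile sulfide to an alkyne; a card of that class is counted over 59 such reactions that we have computed ourselves, each with a path that joins its two ends; all of them are computed here along the path that bonds the substituted carbon of the alkyne to the carbon end of the dipole, and vary in the group on the nitrile sulfide's carbon and in the group on the triple bond. At ωB97M-V/def2-TZVP//B3LYP-D3(BJ)/def2-SVP in the gas phase, all energies are electronic; a barrier counts from the separated molecules. The card's barriers have a median of 6.8 kcal/mol; eight of ten lie between 5.0 kcal/mol and 13.3 kcal/mol. As an estimate for a member left out, the median of the others has a mean absolute error of 3.2 kcal/mol; for 37% of the members it lies within two kcal/mol. Made without this reaction, the estimate is 6.8 kcal/mol. Its calculated barrier is 10.8 kcal/mol. Against the card's middle eight tenths this barrier lies inside the span. The estimate missed by 4.0 kcal/mol, too low; that is larger than the card's mean error of 3.2 kcal/mol. At the saddle point, for C7-C9 eight of ten of the card's reactions have 2.31 Å to 2.45 Å, the card estimates 2.40 Å, and the calculation gives 2.18 Å; for S8-C5 eight of ten of the card's reactions have 2.55 Å to 2.75 Å, the card estimates 2.65 Å, and the calculation gives 3.01 Å. The saddle point is early, judged by how far the bond changes have come.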